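`C1C[C:7](=[CH2:1])[C:2]1=[CH2:5].CCOC[CH:6]=[O:9]`

Every member of this series starts from one diene, `C=C1CCC1=C`, and only the aldehyde varies. C6 is the carbonyl carbon of that aldehyde. It bears a hydrogen, the oxygen O9 and one further carbon, and the varied group sits on that carbon. In the ethoxy member, `CCOC[CH:6]=[O:9]`, the oxygen of the ethoxy group is bonded to the carbon next to C6. In the fluoro member, `[O:9]=[CH:6]CF`, a fluorine is bonded to that same carbon. The methoxymethyl member, `COCC[CH:6]=[O:9]`, has one more carbon in the chain, and its ether oxygen stands two carbons away from C6. The difluoromethyl member, `[O:9]=[CH:6]CC(F)F`, has that extra carbon as well, and its two fluorines sit on the second carbon from C6. The members fall into two pairs by distance: the ethoxy and fluoro members have the heteroatom one carbon from C6, and the methoxymethyl and difluoromethyl members have it two carbons from C6. They also pair by element, with oxygen in the ethoxy and methoxymethyl members and fluorine in the other two. No varied atom is bonded directly to C6, and the diene carries no variation at all.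

What do the four reactions share? The ethoxy member, as drawn, stands for all of them: `C1C[C:7](=[CH2:1])[C:2]1=[CH2:5].CCOC[CH:6]=[O:9]>>CCOC[C@@H:6]1[CH2:5][C:2]2=[C:7](CC2)[CH2:1][O:9]1`. Two bonds form. C5-C6 joins a methylene end of the diene to the carbonyl carbon, and C1-O9 joins the other methylene end to the carbonyl oxygen. C2-C7 rises to a double bond. C5-C2, C7-C1 and C6-O9 each drop to a single bond. The product of this member, `CCOC[C@@H:6]1[CH2:5][C:2]2=[C:7](CC2)[CH2:1][O:9]1`, has a new six-membered ring that holds O9 and is fused to the four-membered ring through C2-C7. The varied group ends up as the side chain on C6.

What should the varied group do to the barrier? The forecaster reasoned that the carbonyl of the aldehyde would govern its height. It argued that a stronger pull of electron density away from C6 would make the addition easier. The forecaster assumed that this inductive pull would decide the order. The forecaster expected that the fluorine of the fluoro member would pull hardest and give the lowest barrier. It judged that the two fluorines of the difluoromethyl member would come second despite their distance. It judged that the single oxygen of the ethoxy member would come third. The forecaster expected that the methoxymethyl member would have the weakest pull and the highest barrier.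

Now the energies. Unless the sentence names something else, read every energy as electronic energy at ωB97M-V/def2-TZVP on geometries from B3LYP-D3(BJ)/def2-SVP in the gas phase and every barrier as measured from the separated molecules. As for the ranking of the four barriers, the blind forecast that the barriers would rise in the order the fluoro member, the difluoromethyl member, the ethoxy member and the methoxymethyl member holds as far as the calculation tells them apart: in rising order of the barrier in electronic energy above the separated molecules at ωB97M-V/def2-TZVP//B3LYP-D3(BJ)/def2-SVP in the gas phase: the fluoro member, 21.5 kcal/mol; the difluoromethyl member, 23.2 kcal/mol, and the ethoxy member, 23.4 kcal/mol, about the same; the methoxymethyl member, 27.3 kcal/mol. Across the series the calculation places a range of 5.8 kcal/mol between the lowest and the highest value of the barrier in electronic energy above the separated molecules at ωB97M-V/def2-TZVP//B3LYP-D3(BJ)/def2-SVP in the gas phase in the series. The geometry calculation has its own spread, with a range of 7.1 kcal/mol between the lowest and the highest value of the barrier in electronic energy above the separated molecules at B3LYP-D3(BJ)/def2-SVP in the gas phase in the series.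

What does each reaction come to overall? Closing the ring comes with a reaction energy of -24.4 kcal/mol in electronic energy between the separate, relaxed molecules of the two sides at ωB97M-V/def2-TZVP//B3LYP-D3(BJ)/def2-SVP in the gas phase for the ethoxy member. Next stands a reaction energy of -21.9 kcal/mol in electronic energy between the separate, relaxed molecules of the two sides at ωB97M-V/def2-TZVP//B3LYP-D3(BJ)/def2-SVP in the gas phase for the methoxymethyl member. The calculation then has a reaction energy of -26.2 kcal/mol in electronic energy between the separate, relaxed molecules of the two sides at ωB97M-V/def2-TZVP//B3LYP-D3(BJ)/def2-SVP in the gas phase for the fluoro member. Beside it comes a reaction energy of -25.2 kcal/mol in electronic energy between the separate, relaxed molecules of the two sides at ωB97M-V/def2-TZVP//B3LYP-D3(BJ)/def2-SVP in the gas phase for the difluoromethyl member. Does the reaction energy go along with the barrier here?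

Among the four members, in every pair that differs in both, the lower barrier in electronic energy above the separated molecules at ωB97M-V/def2-TZVP//B3LYP-D3(BJ)/def2-SVP in the gas phase goes with the lower reaction energy between the separate, relaxed molecules of the two sides; in one further pair the barrier differs though the reaction energy does not.

The transition states come next. The charges are IAO charges and the bond orders are of Wiberg's kind, in the IAO basis, at B3LYP-D3(BJ)/def2-SVP. On the place of the saddle point along the path, the transition state is central in all four members.

How far have the new bonds come at that point? The two forming bonds have made 43% of their change in bond order on average at the transition state of the fluoro member, and the two forming bonds have made 43% of their change in bond order on average at the transition state of the difluoromethyl member. The two forming bonds have made 44% of their change in bond order on average at the transition state of the ethoxy member, and the two forming bonds have made 44% of their change in bond order on average at the transition state of the methoxymethyl member.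

What is the length of C5-C6 there? The optimised structures have C5-C6 measuring 1.95 Å at the transition state of the fluoro member and C5-C6 measuring 1.96 Å at the transition state of the ethoxy member. Beside these stand C5-C6 measuring 1.97 Å at the transition state of the difluoromethyl member and C5-C6 measuring 1.99 Å at the transition state of the methoxymethyl member.

How evenly do the two new bonds change? Here the calculation has a synchronicity of 0.78 at the transition state of the fluoro member and a synchronicity of 0.79 at the transition state of the difluoromethyl member. Next to them come a synchronicity of 0.80 at the transition state of the ethoxy member and a synchronicity of 0.82 at the transition state of the methoxymethyl member.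

Which of the two bonds has come further in each member? At the transition state of the ethoxy member, C1-O9 is less advanced than C5-C6, and at the transition state of the methoxymethyl member, C5-C6 is further along than C1-O9. At the transition state of the fluoro member, C1-O9 is less advanced than C5-C6, and C5-C6 is further along than C1-O9 at the transition state of the difluoromethyl member.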